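`CC/[CH:4]=[N+:7](/C)[O-:9].C[C:1]#[C:6]C(F)F`

Let us start with what sits around the reacting atoms. C4 carries an ethyl group and one hydrogen, and it is double-bonded to N7. N7 carries a methyl group and the formal positive charge, and O9 on N7 carries the formal negative charge. In the other partner, C1 bears a methyl group, C6 bears the difluoromethyl group, and a triple bond joins C1 and C6. We write the step on the board: `CC/[CH:4]=[N+:7](/C)[O-:9].C[C:1]#[C:6]C(F)F>>CC[C@H:4]1[N:7](C)[O:9][C:1](C)=[C:6]1C(F)F`.

The step drawn here, read from left to right, is a 1,3-dipolar cycloaddition of a nitrone to an alkyne.

C4-C6 and O9-C1 are the two new bonds, and C4-N7 drops to a single bond. The drawn product has a five-membered ring made of C4, N7, O9, C1 and C6, with a double bond between C1 and C6.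

What did a forecaster make of these structures? The forecaster expected the alkyne to be only weakly activated, since the difluoromethyl group would lack the conjugative pull of a carbonyl or cyano group. Bringing C4 with its ethyl group up to C6 with its difluoromethyl group should cost some energy and nudge the barrier upward. For the whole step, the forecaster reasoned that pi bonds would be traded for two new sigma bonds. It also reasoned that the retained weak nitrogen-oxygen bond would limit the gain.

How high is the climb? For the numbers on this board, unless the sentence names something else, read every energy as electronic energy at ωB97M-V/def2-TZVP on geometries from B3LYP-D3(BJ)/def2-SVP in the gas phase and every barrier as measured from the complex of the two partners. The calculation gives a 17.4 kcal/mol barrier at ωB97M-V/def2-TZVP//B3LYP-D3(BJ)/def2-SVP in the gas phase, in electronic energy, above the complex of the two partners. On that climb, the blind forecast of 21.0 kcal/mol for the barrier in electronic energy above the complex of the two partners at ωB97M-V/def2-TZVP//B3LYP-D3(BJ)/def2-SVP in the gas phase came out 3.6 kcal/mol too high.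

Now we go through the kinds of energy, one at a time. Zero-point energy comes next, and with it we have a 17.5 kcal/mol barrier at ωB97M-V/def2-TZVP//B3LYP-D3(BJ)/def2-SVP in the gas phase, in electronic energy with zero-point energy, above the complex of the two partners. Enthalpy brings us to a 16.5 kcal/mol barrier at ωB97M-V/def2-TZVP//B3LYP-D3(BJ)/def2-SVP in the gas phase, in enthalpy, above the complex of the two partners. The harmonic free energy gives a 19.6 kcal/mol barrier at ωB97M-V/def2-TZVP//B3LYP-D3(BJ)/def2-SVP in the gas phase, in free energy (harmonic, 1 atm), above the complex of the two partners. Treating the low modes after Grimme, we write an 18.8 kcal/mol barrier at ωB97M-V/def2-TZVP//B3LYP-D3(BJ)/def2-SVP in the gas phase, in free energy (low modes after Grimme, 1 atm), above the complex of the two partners. The standard state of a free energy is the reference pressure or concentration to which every species is referred, here either a fixed gas pressure or a fixed molarity. Switching that reference, the board shows a 19.6 kcal/mol barrier at ωB97M-V/def2-TZVP//B3LYP-D3(BJ)/def2-SVP in the gas phase, in free energy (harmonic, 1 M), above the complex of the two partners and an 18.8 kcal/mol barrier at ωB97M-V/def2-TZVP//B3LYP-D3(BJ)/def2-SVP in the gas phase, in free energy (low modes after Grimme, 1 M), above the complex of the two partners.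

Next we hold the structures still and vary the method. Keeping the structures of the saddle point and of the minima on both sides as B3LYP-D3(BJ)/def2-SVP gave them, the barrier in electronic energy above the complex of the two partners in the gas phase is 16.2 kcal/mol at B3LYP-D3(BJ)/def2-SVP, 18.7 kcal/mol at M06-2X/def2-TZVP, 14.2 kcal/mol at PBE0-D3(BJ)/def2-SVP and 17.4 kcal/mol at ωB97M-V/def2-TZVP. We take the two shifts in turn. Going from B3LYP-D3(BJ)/def2-SVP to M06-2X/def2-TZVP//B3LYP-D3(BJ)/def2-SVP, in electronic energy in the gas phase, raises the barrier, counted from the complex of the two partners, by 2.5 kcal/mol. Going from B3LYP-D3(BJ)/def2-SVP to PBE0-D3(BJ)/def2-SVP//B3LYP-D3(BJ)/def2-SVP, in electronic energy in the gas phase, lowers the barrier, counted from the complex of the two partners, by 2.0 kcal/mol.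

Where does the step lead? The path ends with a -42.9 kcal/mol reaction energy at B3LYP-D3(BJ)/def2-SVP in the gas phase, in electronic energy, between the minima at the two ends of the path. We also note a -46.8 kcal/mol reaction energy at ωB97M-V/def2-TZVP//B3LYP-D3(BJ)/def2-SVP in the gas phase, in electronic energy, between the minima at the two ends of the path. The blind forecast of -41.0 kcal/mol for the reaction energy in electronic energy between the minima at the two ends of the path at ωB97M-V/def2-TZVP//B3LYP-D3(BJ)/def2-SVP in the gas phase came out 5.8 kcal/mol too high.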